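The question is how high the barrier of the step `COC(=O)c1ccc([N+:2]([CH-:7][CH:9]=[CH2:1])=[CH2:5])cc1>>COC(=O)c1ccc([N:2]2[CH:7]=[CH:9][CH2:1][CH2:5]2)cc1` stands, how far it depends on the kind of calculation, and what to allow for on a next step of its class.

The one group beyond the reacting atoms sits on N2: a benzene ring that carries a methyl ester group at its para position. C5, C7, C9 and C1 bear hydrogens alone beside their bonds within the chain. The step drawn here, read from left to right, is a 1,5-electrocyclisation of a C-vinyl azomethine ylide.

In the reactant `[CH2:1]=[CH:9][CH-:7][N+:2](=[CH2:5])c1ccc(C(=O)OC)cc1`, five atoms make up an open chain in the order C5, N2, C7, C9, C1. C5 is a methylene end, joined to N2 by a double bond, and N2 carries the formal positive charge. C7 bears one hydrogen and the formal negative charge, and a single bond joins it to N2. C9 bears one hydrogen and is joined to C7 by a single bond. C1 is the second methylene end, the terminal carbon of the vinyl group, double-bonded to C9. The benzene ring therefore stands on the atom between C5 and C7.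

One bond forms, C5-C1, between the two methylene ends of the chain. N2-C5 drops to a single bond, C9-C1 drops to a single bond, and C7-C9 rises to a double bond. The product `COC(=O)c1ccc([N:2]2[CH:7]=[CH:9][CH2:1][CH2:5]2)cc1` is neutral and holds a new five-membered ring of N2, C7, C9, C1 and C5, with its one double bond between C7 and C9 and with C1 and C5 as adjacent methylene groups. The benzene ring and its ester group stand on N2 of the new ring, as drawn in the reactant.

Barriers from the reactant at its lowest located minimum, in electronic energy, in the gas phase, on geometries optimised at B3LYP-D3(BJ)/def2-SVP. The barrier of this step: 9.5 kcal/mol at B3LYP/def2-SVP; 8.5 kcal/mol at B3LYP-D3(BJ)/def2-SVP; the move, -1.0 kcal/mol. Of its class 93 steps are computed alike: for them that move has a median of -0.5 kcal/mol, and eight of ten lie between -1.0 kcal/mol and +0.1 kcal/mol: this step lies at the lower edge of that span. The class's median move, -0.5 kcal/mol, is small: what counts on a next step of this class computed alike is the allowance: the barrier at B3LYP/def2-SVP with the median added came within 0.6 kcal/mol of the barrier at B3LYP-D3(BJ)/def2-SVP in eight of ten or more of these steps. For this step too the sum came within the allowance: 9.0 kcal/mol, 0.5 kcal/mol from its barrier at B3LYP-D3(BJ)/def2-SVP; without the median added the miss is 1.0 kcal/mol; this step is itself among the 93 steps counted.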